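The reactant `[CH:9]1=[CH:8][C@H:7](Cc2ccccc2)[CH2:6]1` is a four-membered carbon ring holding one double bond, with a benzyl group as its only substituent. That group stands on C7, the ring carbon joined to C6 and C8. C6 is a methylene, and C8 and C9 carry the double bond.

What must change to reach the open-chain diene `[CH2:6]=[CH:9]/[CH:8]=[CH:7]/Cc1ccccc1`? C7-C6 breaks, C7-C8 rises to a double bond, C9-C6 rises to a double bond and C8-C9 drops to a single bond.

What should such a step cost? The forecaster reasoned that the benzyl group would touch the barrier only slightly, since a saturated carbon should not conjugate with the breaking bond. It reasoned that opening the ring would already pay back energy at a compact transition state. The forecaster thought that losing the four-membered ring and gaining a conjugated diene would make the step run downhill. It assumed that the phenyl ring would add nothing to the product, since a methylene should separate it from C7.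

How high does the saddle point lie? Energies are given in electronic energy at ωB97M-V/def2-TZVP//B3LYP-D3(BJ)/def2-SVP in the gas phase, unless something else is named, and a barrier is counted from the reactant at its lowest located minimum. For the ring opening, the calculation finds a barrier in electronic energy above the reactant at its lowest located minimum at ωB97M-V/def2-TZVP//B3LYP-D3(BJ)/def2-SVP in the gas phase that comes to 35.7 kcal/mol. The blind forecast of 32.0 kcal/mol for the barrier in electronic energy above the reactant at its lowest located minimum at ωB97M-V/def2-TZVP//B3LYP-D3(BJ)/def2-SVP in the gas phase was 3.7 kcal/mol too low.

Where does the step end? The opening arrives at a reaction energy in electronic energy between the separate, relaxed molecules of the two sides at ωB97M-V/def2-TZVP//B3LYP-D3(BJ)/def2-SVP in the gas phase that comes to -9.8 kcal/mol. As to the energy of the whole step, the blind forecast of -13.0 kcal/mol for the reaction energy in electronic energy between the separate, relaxed molecules of the two sides at ωB97M-V/def2-TZVP//B3LYP-D3(BJ)/def2-SVP in the gas phase was 3.2 kcal/mol too low.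

What happens to the barrier when the bare electronic energy gives way to other kinds of energy? Zero-point energy is the vibrational energy that a molecule keeps even in its lowest state, at absolute zero. With that term included, the saddle point stands at a barrier in electronic energy with zero-point energy above the reactant at its lowest located minimum at ωB97M-V/def2-TZVP//B3LYP-D3(BJ)/def2-SVP in the gas phase that comes to 33.8 kcal/mol. Going from electronic energy to electronic energy with zero-point energy at B3LYP-D3(BJ)/def2-SVP in the gas phase lowers the barrier, counted from the reactant at its lowest located minimum, by 1.9 kcal/mol.

Enthalpy is the next kind, and here the calculation has a barrier in enthalpy above the reactant at its lowest located minimum at ωB97M-V/def2-TZVP//B3LYP-D3(BJ)/def2-SVP in the gas phase that comes to 33.9 kcal/mol.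

Free energy comes after it, at first with every mode harmonic. Going from electronic energy to free energy (harmonic, 1 atm) at B3LYP-D3(BJ)/def2-SVP in the gas phase lowers the barrier, counted from the reactant at its lowest located minimum, by 2.3 kcal/mol, which leads to a barrier in free energy (harmonic, 1 atm) above the reactant at its lowest located minimum at ωB97M-V/def2-TZVP//B3LYP-D3(BJ)/def2-SVP in the gas phase that comes to 33.4 kcal/mol.

What do the low modes and the standard state do? The treatment after Grimme brings a barrier in free energy (low modes after Grimme, 1 atm) above the reactant at its lowest located minimum at ωB97M-V/def2-TZVP//B3LYP-D3(BJ)/def2-SVP in the gas phase that comes to 33.7 kcal/mol. With the standard state changed as well, the figure is a barrier in free energy (low modes after Grimme, 1 M) above the reactant at its lowest located minimum at ωB97M-V/def2-TZVP//B3LYP-D3(BJ)/def2-SVP in the gas phase that comes to 33.7 kcal/mol.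

One question remains: where does the count begin? The reactant end of the path is a starting point of its own. From there the saddle point stands at a barrier in electronic energy above the minimum at the reactant end of the path at ωB97M-V/def2-TZVP//B3LYP-D3(BJ)/def2-SVP in the gas phase that comes to 35.1 kcal/mol.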